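Begin with the groups that sit on the reacting atoms in `N#CC[C:2]#[N+:3][S-:7].C[C:1]1=[CH:4]CCC1=O>>C[C@:1]12C(=O)CC[C@H:4]1[C:2](CC#N)=[N:3][S:7]2`. As drawn, from left to right, this step is a 1,3-dipolar cycloaddition of a nitrile sulfide to an alkene. What does the left-hand molecule bring? In `N#CC[C:2]#[N+:3][S-:7]` you read a chain of three atoms, C2, N3 and S7. C2 is triple-bonded to N3, N3 carries a formal plus charge, and S7, at the end of the chain, carries a formal minus charge. C2 has one other substituent, a methylene group bearing a cyano group, and that cyano group takes no part in the bond changes. And the partner? `C[C:1]1=[CH:4]CCC1=O` is a five-membered ring ketone with its carbon-carbon double bond between C1 and C4. C1 carries a methyl group and is bonded directly to the carbonyl carbon. C4 carries one hydrogen and is bonded to a ring methylene group. Which end meets which? The labels tell you: the carbon end of the chain goes to the alkene carbon with the hydrogen, and the sulfur end goes to the alkene carbon with the methyl group. Two bonds form, C2-C4 and S7-C1, and none breaks. C2-N3 drops to a double bond, and C4-C1 drops to a single bond. What is new in `C[C@@:1]12[S:7][N:3]=[C:2](CC#N)[C@@H:4]1CCC2=O`? A second five-membered ring, made of C1, S7, N3, C2 and C4, shares C4-C1 with the ketone ring, and the formal charges are gone. C1 now bears sulfur beside its methyl group.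

The geometries come from B3LYP-D3(BJ)/def2-SVP; the barriers, electronic energies in the gas phase, count from the complex of the two partners. The two molecules first bind to a complex that lies 7.3 kcal/mol below them at B3LYP-D3(BJ)/def2-SVP; from the separated molecules the saddle point stands at 1.6 kcal/mol: the barriers here count from the complex, where the climb starts. The depth of the complex is no sharp number here: in a double-zeta basis close partners borrow each other's basis functions, and that lowers both the complex and the transition state by a few kcal/mol against the separated molecules. Between B3LYP-D3(BJ)/def2-SVP and ωB97M-V/def2-TZVP this step's barrier moves by +3.5 kcal/mol: from 8.9 kcal/mol to 12.4 kcal/mol. The class's own record, 667 steps computed alike: a median move of +2.8 kcal/mol, eight of ten from +1.7 kcal/mol to +4.0 kcal/mol: this step lies inside that span. For a next step of this class computed alike: add the class's median to the barrier at B3LYP-D3(BJ)/def2-SVP and allow for 1.2 kcal/mol: in eight of ten or more of these steps the sum lay that near the barrier at ωB97M-V/def2-TZVP. For this step too the sum came within the allowance: 11.7 kcal/mol, 0.7 kcal/mol from its barrier at ωB97M-V/def2-TZVP; taken as it is, the barrier at B3LYP-D3(BJ)/def2-SVP misses that at ωB97M-V/def2-TZVP by 3.5 kcal/mol; this step is itself among the 667 steps counted.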